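Start with the groups on the reacting atoms, which you can read straight off the drawing: `C[C:3]#[N+:1][O-:8].C[C@@H](Br)[CH:9]=[O:4]>>C[C@@H](Br)[C@@H:9]1[O:8][N:1]=[C:3](C)[O:4]1`. As drawn, from left to right, this step is a 1,3-dipolar cycloaddition of a nitrile oxide to a carbonyl group. What is each molecule? On the left you have the nitrile oxide `C[C:3]#[N+:1][O-:8]`, where C3 carries a methyl group and a triple bond to N1, and N1, with a formal positive charge, carries O8, with a formal negative charge. Its partner is the aldehyde `C[C@@H](Br)[CH:9]=[O:4]`: C9 carries one hydrogen, a double bond to O4, and a neighbouring carbon that bears bromine and a methyl group. And the right side? There you find `C[C:3]1=[N:1][O:8][C@@H:9]([C@@H](C)Br)[O:4]1`, one molecule with a five-membered ring of C9, O8, N1, C3 and O4. Which bonds are new? C3-O4 forms, and O8-C9 forms. Which are gone? No bond is lost outright: O4-C9 drops to a single bond, C3-N1 is now a double bond, and both formal charges have disappeared. C9, now bonded to both O4 and O8, is a stereocentre as drawn. One set of geometries, optimised at B3LYP-D3(BJ)/def2-SVP, serves both levels; the energies are electronic, in the gas phase; each reaction energy is taken between the separate, relaxed molecules of the two sides. This step's reaction energy is -35.0 kcal/mol at B3LYP-D3(BJ)/def2-SVP and -42.8 kcal/mol at ωB97M-V/def2-TZVP; that is a shift of -7.8 kcal/mol. For this class (73 counted steps), the same change of level shifts the reaction energy by -7.9 kcal/mol in the median, by -9.0 kcal/mol to -6.8 kcal/mol in eight of ten; among those counted, this step lies inside that span. As to a further step of the class, take 7.9 kcal/mol off its reaction energy at B3LYP-D3(BJ)/def2-SVP to estimate the one at ωB97M-V/def2-TZVP, allowing 1.1 kcal/mol, that span's farthest reach from its median; what the margin covers is the shift's spread among the counted steps, not the error of either level. On this step: -35.0 kcal/mol less 7.9 kcal/mol gives -42.9 kcal/mol; the value computed at ωB97M-V/def2-TZVP is -42.8 kcal/mol, 0.1 kcal/mol away, inside the margin.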